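We begin with what the forecaster could see: the structures, the bonds that change, the level, the medium and the question. It could see no number of the calculation, and neither a length nor an energy was on its page. So let us put the same things on the board, the reaction as drawn: `CCO[Si:8]C.C[SiH:4](C)C>>CCO[Si@H:8](C)[Si:4](C)(C)C`.

The step drawn here, read from left to right, is an insertion of a silylene into the Si-H bond of a hydrosilane.

The silylene in this step bears a hetero atom on its silicon.

Partner A is `CCO[Si:8]C`, which bears Si8, and partner B is `C[SiH:4](C)C`, which bears Si4 and H4.

Let us read the drawing slowly. Si8 carries a methyl group and an ethoxy group. Si4 carries three methyl groups and H4. Across the arrow, Si8-Si4 forms, Si8-H4 forms and Si4-H4 breaks, so H4 moves from one silicon atom to the other.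

Now we follow the forecaster's reasoning from those structures. The forecaster reasoned that the lone pair on Si8 would push into the antibonding combination of the Si4-H4 bond. It reasoned that the electrons of that bond would flow into the vacant orbital on Si8. The forecaster argued that the ethoxy group would donate oxygen lone-pair density into that vacant orbital and would leave a poorer acceptor. That should put the barrier above that of a purely alkyl-substituted silylene. The forecaster thought that the three methyl groups on Si4 would make H4 somewhat more hydridic and would help the approach. It weighed these two effects to reach a figure for the barrier.

The forecaster pictured the contact with H4 as the main event while the two silicon atoms were still apart. It expected the Si4-H4 bond at the transition state to be stretched only in part. It expected the new Si8-H4 contact to be still clearly longer than a finished bond. The forecaster concluded that the transition state would be early.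

Now we turn to the calculation, and we fix the convention before any energy goes on the board: energies are given in electronic energy at ωB97M-V/def2-TZVP//B3LYP-D3(BJ)/def2-SVP in the gas phase, unless something else is named, and a barrier is counted from the separated molecules.

How high is the climb? One figure for it is a barrier of 7.2 kcal/mol in electronic energy above the separated molecules at B3LYP-D3(BJ)/def2-SVP in the gas phase. The figure for our convention is a barrier of 7.8 kcal/mol in electronic energy above the separated molecules at ωB97M-V/def2-TZVP//B3LYP-D3(BJ)/def2-SVP in the gas phase.

The blind forecast of 9.0 kcal/mol for the barrier in electronic energy above the separated molecules at ωB97M-V/def2-TZVP//B3LYP-D3(BJ)/def2-SVP in the gas phase was 1.2 kcal/mol too high, which counts as a hit.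

For the step from end to end, the calculation has a -36.9 kcal/mol reaction energy in electronic energy between the separate, relaxed molecules of the two sides at ωB97M-V/def2-TZVP//B3LYP-D3(BJ)/def2-SVP in the gas phase.

Next we pull the two partners apart at the saddle point and ask what each one pays. Partner A comes with an electronic distortion energy of partner A of 1.9 kcal/mol at B3LYP-D3(BJ)/def2-SVP in the gas phase. Partner B comes with an electronic distortion energy of partner B of 23.2 kcal/mol at B3LYP-D3(BJ)/def2-SVP in the gas phase. Opposite these two stands an electronic interaction energy of -18.0 kcal/mol between the two distorted partners at the transition state at B3LYP-D3(BJ)/def2-SVP in the gas phase.

Let us go to the hydrogen itself. The breaking bond enters with an Si4-H4 distance of 1.51 Å at the reactant end of the path, and the optimised saddle point has an Si4-H4 distance of 1.72 Å at the transition state.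

The forecast of 1.62 Å for Si4-H4 was 0.10 Å too short, which counts as a hit.

On the other side of H4, the computed structure has an Si8-H4 distance of 1.72 Å, and the path goes on to an Si8-H4 distance of 1.50 Å at the product end of the path.

The blind forecast of 1.78 Å for Si8-H4 at the transition state was 0.06 Å too long, which counts as a hit.

Side by side, Si8-H4 at the transition state, 1.72 Å, and Si4-H4, 1.72 Å, are about the same. Between the two silicon atoms we find an Si8-Si4 distance of 2.44 Å at the transition state, and then an Si8-Si4 distance of 2.36 Å at the product end of the path.

What about the electrons? For what comes next, the charges are IAO charges and the bond orders are of Wiberg's kind, in the IAO basis, at B3LYP-D3(BJ)/def2-SVP. Between the partners, partner A has taken up 0.07 e of charge at the transition state, and partner B has given up 0.07 e of charge at the transition state.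

Three bonds are in play at the saddle point, and we write them up as an Si8-Si4 bond order of 0.59 at the transition state, an Si8-H4 bond order of 0.53 and an Si4-H4 bond order of 0.38. Reading two of them across, the bond order of Si8-Si4 at the transition state, 0.59, is larger than that of Si8-H4, 0.53.

How far has each bond come? Si8-Si4 stands at 64% of its change in bond order at the transition state, Si8-H4 stands at 55% of its change in bond order, and Si4-H4 stands at 54% of its change in bond order. So the forecaster's picture of the contact with H4 as the main event, with the two silicon atoms still apart, does not hold at the transition state. Over all three, the three forming and breaking bonds have made 58% of their change in bond order on average. Along the reaction coordinate, along the path the bonds change in one stage.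

That leaves the position of the saddle point on the path: the blind forecast that the transition state would be early does not hold: the transition state is central.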